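`OCC[C:1](=[O:7])[CH2:9][OH:3]`

The carbonyl carbon C1 and the neighbouring carbon C9, which bears the hydroxyl group O3-H3, are the reacting centres of `OCC[C:1](=[O:7])[CH2:9][OH:3]>>OCC[C@H:1]([OH:7])[CH:9]=[O:3]`. Sorted by what happens to the bonds, this step stands with steps that start from one molecule, from two public data sets, recomputed alike, in which likewise a carbon-hydrogen bond forms, a hydrogen-oxygen bond forms, a carbon-hydrogen bond breaks, a hydrogen-oxygen bond breaks, a carbon-oxygen single bond becomes a double bond and a carbon-oxygen double bond becomes a single bond. Membership goes by the changing bonds and by which of them share an atom, not by what else the molecule bears; the largest member has 10 non-hydrogen atoms. The reactant `[O:7]=[C:1]([CH2:9][OH:3])CCO` is a hydroxy ketone: C1 holds the carbonyl oxygen O7, is bonded to C9 and carries a two-carbon chain ending in a second hydroxyl group. C9 is a methylene carbon, with H9 as one of its two hydrogens and O3 as its hydroxyl oxygen. In this step C9-H9 breaks and C1-H9 forms, while O3-H3 breaks and O7-H3 forms. C9-O3 rises to a double bond and C1-O7 drops to a single bond. At the saddle point the reacting atoms C1, H9, C9, O3, H3 and O7 form a ring of six atoms. The product `[O:3]=[CH:9][C@@H:1]([OH:7])CCO` is a hydroxy aldehyde: C9 is now the aldehyde carbon, and C1 is a stereocentre bearing the former H9, the hydroxyl group O7-H3, the chain and C9. The geometries come from B3LYP-D3(BJ)/def2-SVP; the barriers, electronic energies in the gas phase, count from the minimum at the reactant end of the path. 44.0 kcal/mol at B3LYP/def2-SVP, 43.8 kcal/mol at B3LYP-D3(BJ)/def2-SVP: this step's barrier moves by -0.2 kcal/mol between the two. Of its class 80 steps are computed alike: for them that move has a median of -0.5 kcal/mol, and eight of ten lie between -1.2 kcal/mol and +0.1 kcal/mol: this step lies inside that span. In the median the class hardly moves, by -0.5 kcal/mol: what matters is the allowance; take the barrier at B3LYP/def2-SVP of a next step computed alike and add the median of its class; the barrier at B3LYP-D3(BJ)/def2-SVP should lie within 0.7 kcal/mol of that: it held in eight of ten or more of these steps. For this step the sum of 44.0 kcal/mol and the median is 43.5 kcal/mol; the barrier at B3LYP-D3(BJ)/def2-SVP is 43.8 kcal/mol, 0.3 kcal/mol away, within the allowance; without the median the distance is 0.2 kcal/mol; on this step the median added makes the miss larger, not smaller. The 80 steps counted include this step.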